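In `[CH:2]#[N+:4][CH2-:8].C/[CH:3]=[CH:5]/C(F)(F)F>>C[C@H:3]1[CH2:8][N:4]=[CH:2][C@@H:5]1C(F)(F)F`, the bonds to be made are C2-C5 and C8-C3. As drawn, from left to right, this step is a 1,3-dipolar cycloaddition of a nitrile ylide to an alkene. Two bonds form and none breaks as drawn. On the left stands `[CH:2]#[N+:4][CH2-:8]`, a chain of three heavy atoms: C2 carries one hydrogen and a triple bond to N4, N4 bears the formal positive charge, and C8, the methylene end joined to N4, bears the formal negative charge. Its partner `C/[CH:3]=[CH:5]/C(F)(F)F` is an open-chain alkene with C3 and C5 as its doubly bonded carbons; C3 bears a methyl group and C5 a trifluoromethyl group. The product `C[C@H:3]1[CH2:8][N:4]=[CH:2][C@@H:5]1C(F)(F)F` is a neutral five-membered ring holding one nitrogen. The new bond C2-C5 joins the ylide's end with one hydrogen to the carbon with the trifluoromethyl group. The new bond C8-C3 joins the methylene end to the carbon with the methyl group. C5-C3 drops to a single bond. C2 and N4 are linked by a double bond in the product, the sole double bond of the ring. C3 and C5 are drawn as stereocentres, each with one hydrogen. Only the level of the energy changes: the geometries are those of B3LYP-D3(BJ)/def2-SVP; by reaction energy is meant the difference between the separate, relaxed molecules of the two sides; electronic energies in the gas phase are used throughout. From B3LYP-D3(BJ)/def2-SVP to ωB97M-V/def2-TZVP this step's reaction energy goes from -71.2 kcal/mol to -76.5 kcal/mol; the shift is -5.3 kcal/mol. Within the class, over 262 counted steps, shifts run from -7.9 kcal/mol to -5.8 kcal/mol in eight cases of ten, with a median of -6.6 kcal/mol; this step, one of those counted, lies over that span. For a further step of this class, take 6.6 kcal/mol off its reaction energy at B3LYP-D3(BJ)/def2-SVP to estimate the one at ωB97M-V/def2-TZVP; the margin is 1.3 kcal/mol, as far as that span reaches from the median; it is the shift's spread that the margin measures: how near either level comes to the true value is another matter. Worked on this step, -71.2 kcal/mol less 6.6 kcal/mol makes -77.8 kcal/mol; at ωB97M-V/def2-TZVP the calculation gives -76.5 kcal/mol; 1.3 kcal/mol apart, inside the margin; since the margin is the span's longer side, a step beyond the end nearer the median can still lie inside it.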